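Read as drawn, the reactant `C/[N:1]=[C:3](\c1ccc(Cl)cc1)[N:5]=[N+:6]=[N-:9]` puts a methyl group on N1 and a para-chlorophenyl group on C3. A double bond joins N1 to C3, so N1 has two neighbours: the methyl carbon and C3. C3 has three: N1, a carbon of the benzene ring, and N5. N5 is the inner atom of an azide group, an unbranched chain of three nitrogens, N5, N6 and N9. In this chain N6 is drawn with a positive formal charge and the terminal N9 with a negative one. The chlorine stands on the benzene ring, para to the ring carbon that is bonded to C3.

The reaction takes place within this one molecule, and the product holds the same atoms as the reactant: `C/[N:1]=[C:3](\c1ccc(Cl)cc1)[N:5]=[N+:6]=[N-:9]>>C[n:1]1[c:3](-c2ccc(Cl)cc2)[n:5][n:6][n:9]1`. The terminal nitrogen of the azide group meets the methyl-bearing nitrogen. N1-N9 forms, and it is the one new bond of the step. In the same step, C3-N5 gains double-bond character, and N1-C3 and N5-N6 drop to single bonds. No bond breaks as drawn, and no atom leaves.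

The product `C[n:1]1[c:3](-c2ccc(Cl)cc2)[n:5][n:6][n:9]1` is a tetrazole. Its ring is five-membered, with four nitrogens and one carbon, and the drawing carries no formal charges. The methyl group stays on N1, which is now a ring nitrogen with three neighbours: the methyl carbon, C3 and N9. The para-chlorophenyl group stays on C3, the one ring carbon, which stands between N1 and N5. N5, N6 and N9 run in sequence from C3 round to N1 and carry no substituent.

For this reaction's class there is a card, counted over 34 reactions that we computed ourselves; as drawn, each is an azide-tetrazole ring closure, and each has a path that joins its two ends; all of them start from an N-methylimidoyl azide. Energies are electronic energies at ωB97M-V/def2-TZVP//B3LYP-D3(BJ)/def2-SVP in the gas phase; a barrier counts from the minimum at the reactant end of the path. The card's barriers have a median of 13.8 kcal/mol; eight of ten lie between 13.6 kcal/mol and 14.0 kcal/mol. Tried on its own members, each left out in turn, the median of the others misses the calculated barrier by 0.2 kcal/mol on the mean; 100% of these estimates lie within two kcal/mol. Made without this reaction, the estimate is 13.8 kcal/mol. The calculation gives a barrier of 13.8 kcal/mol. This barrier lies inside the span in which eight of ten of the card's barriers lie. The estimate came out exactly right, to the tenth; the card's mean error is 0.2 kcal/mol. At the saddle point, N1-N9 measures 2.18 Å to 2.20 Å in eight of ten of the card's reactions, 2.19 Å by the card's estimate and 2.19 Å in the calculation. As judged by how far its bonds have changed, the saddle point is early.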